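The ring of reacting atoms at the saddle point of `N#C[C:1]#[N+:8][O-:2].CS[CH:3]=[CH2:9]>>CS[C@@H:3]1[C:1](C#N)=[N:8][O:2][CH2:9]1` has five members: C1, N8 and O2 from one partner, C3 and C9 from the other. The partner `N#C[C:1]#[N+:8][O-:2]` is a nitrile oxide. Its carbon C1 bears a cyano group and is triply bonded to N8, which carries a formal positive charge, while the terminal oxygen O2 is bonded to N8 alone and carries a formal negative charge. The partner `[CH2:9]=[CH:3]SC` is a vinyl sulfide. Its carbon C3 bears the methylthio group and one hydrogen and is double-bonded to C9, the methylene end with two hydrogens.

The two termini of the nitrile oxide unit are C1 and O2, and the two carbons of the alkene are C3 and C9. On the drawing alone, two pairings of these atoms are possible, and the reaction as written takes one of them: C1 meets C3, the carbon that bears sulfur, and O2 meets the methylene carbon C9. Thus C1-C3 forms and O2-C9 forms, each joining an atom of one partner to an atom of the other. C1-N8 drops to a double bond, and C3-C9 drops to a single bond. N8-O2 is drawn as a single bond on both sides of the arrow.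

The product `CS[C@H:3]1[CH2:9][O:2][N:8]=[C:1]1C#N` is an isoxazoline with no formal charges. Its carbon C3 is a stereocentre, and C9 is a methylene group between C3 and O2. The drawing settles which atoms are joined at the close of the step. The height of the barrier it leaves open, and that question belongs to the calculation.

Each number in a solvent rests on single points at the gas-phase geometries, in electronic energy at B3LYP-D3(BJ)/def2-SVP, and is set against the gas phase; the barrier is counted from the complex of the two partners; up to 0.5 kcal/mol counts as about the same.

The calculation gives this step a barrier of 17.9 kcal/mol in the gas phase.

At the saddle point, the cyano group on C1 and the methylthio group on C3 stand outside the ring of reacting atoms.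

The conductor-like model lowers the barrier by 0.8 kcal/mol in acetonitrile and lowers it by 0.4 kcal/mol in toluene: the second counts as about the same as in the gas phase.

The sulfur atom is bonded to C3 and to a methyl group.

SMD lowers the barrier by 1.2 kcal/mol in acetonitrile and lowers it by 0.3 kcal/mol in toluene: the second counts as about the same as in the gas phase.

For each solvent the two continuum models, the conductor-like one and SMD, give barriers within 0.5 kcal/mol of each other.

By charge is meant the IAO charge.

The labelled atoms are the carbon C1, the nitrogen N8 and the oxygen O2 of the nitrile oxide and the two alkene carbons C3 and C9; at them C1-C3 and O2-C9 form, C1-N8 drops to a double bond and C3-C9 drops to a single bond, with N8-O2 drawn single on both sides.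

At the transition state the labelled atoms bear 0.23 e less charge, signs aside, than at the reactant end of the path.

Of every 100 steps computed alike whose labelled atoms bear over 0.10 e less charge, signs aside, at the transition state, acetonitrile in the conductor-like model lowers the barrier in 31, leaves it about the same in 35 and raises it in 34: this step is one of the 31 with the lower barrier; in SMD acetonitrile lowers this step's barrier.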